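For the step `C[C@@H:4]1[CH:7]=[C:1](c2ccc(Cl)cc2)[CH2:9][S:2]1(=O)=O>>C/[CH:4]=[CH:7]/[C:1](c1ccc(Cl)cc1)=[CH2:9].O=[S:2]=O`, how high is the barrier, how long are the two carbon-sulfur bonds at the transition state, and where on the path does that transition state stand?

At first sight the forecaster thought of one concerted event in which both carbon-sulfur bonds would break while the ring double bond would shift outward. The step drawn here, read from left to right, is a cheletropic loss of sulfur dioxide from a 3-sulfolene to a diene.

The reactant `C[C@@H:4]1[CH:7]=[C:1](c2ccc(Cl)cc2)[CH2:9][S:2]1(=O)=O` is a five-membered ring. Its atoms run S2, C4, C7, C1, C9 and back to S2. S2 carries two oxygens, C4 carries a methyl group, C1 carries the chlorophenyl group, and C7 and C1 share the ring double bond. C4-S2 and C9-S2 break, C4-C7 and C1-C9 each rise to a double bond, and C7-C1 drops to a single bond. What remains is the diene `C=C(/C=C/C)c1ccc(Cl)cc1`, and the sulfur leaves with its two oxygens as `O=S=O`.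

The forecaster reasoned that the methyl group would make C4 a secondary carbon, better able to carry the partial positive or radical-like character that would develop as its bond to sulfur stretched. It expected both bonds to be clearly stretched at the transition state, and it expected C4-S2 on the secondary carbon to be longer than C9-S2 on the primary one. The forecaster argued that the chlorophenyl group on C1 would extend conjugation in the forming diene and would stabilise the transition state somewhat. Both substituents should pull the barrier below that of the unsubstituted ring. The forecaster judged that the fragments would be substantially separated at the transition state and that the diene would be largely formed. The transition state should therefore sit roughly midway along the path, and it should count as central.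

How high, then, is the climb? Barriers are counted from the minimum at the reactant end of the path; unless something else is named they are given in enthalpy, in the gas phase, at ωB97X-D/def2-TZVP//B3LYP-D3(BJ)/def2-SVP. For this step the calculation gives a barrier in enthalpy above the minimum at the reactant end of the path at ωB97X-D/def2-TZVP//B3LYP-D3(BJ)/def2-SVP in the gas phase that comes to 29.9 kcal/mol. The blind forecast of 31.0 kcal/mol for the barrier in enthalpy above the minimum at the reactant end of the path at ωB97X-D/def2-TZVP//B3LYP-D3(BJ)/def2-SVP in the gas phase lies 1.1 kcal/mol over the calculated value and counts as a hit. Next comes a reaction energy of 13.4 kcal/mol in enthalpy between the minima at the two ends of the path at ωB97X-D/def2-TZVP//B3LYP-D3(BJ)/def2-SVP in the gas phase.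

How long are the two bonds at the top of that climb? The structure at the saddle point has a single imaginary frequency of 223i cm-1. Take the bond to the methyl-bearing carbon: the computed path has C4-S2 at 1.85 Å at the reactant end of the path and C4-S2 at 2.48 Å at the transition state. The forecast of 2.45 Å for C4-S2 is 0.03 Å shorter than the calculated value and counts as a hit. On the other side of S2, at the primary carbon, the optimised structures have C9-S2 at 1.83 Å at the reactant end of the path and C9-S2 at 2.09 Å at the transition state. The forecast of 2.30 Å for C9-S2 is 0.21 Å longer than the calculated value. Set side by side, C9-S2 at the transition state, 2.09 Å, is shorter than C4-S2, 2.48 Å.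

Where on the path does the transition state stand? The bond orders speak to that, and by bond order is meant the Wiberg bond order in the IAO basis, by charge the IAO charge, at B3LYP-D3(BJ)/def2-SVP. Around the sulfur the transition state has a C4-S2 bond order of 0.27 at the transition state and a C9-S2 bond order of 0.49. Along C4, C7, C1 and C9 it has a C4-C7 bond order of 1.41, a C1-C9 bond order of 1.24 and a C7-C1 bond order of 1.45. Counted between the two ends of the path, C4-S2 stands at 63% of its change in bond order, and C9-S2 stands at 37% of its change in bond order. On average the two breaking bonds stand at 50% of their change in bond order. The blind forecast that the transition state would be central holds: this is a central transition state.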